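At the reactant end of the path two separate molecules lie side by side, and none of the bonds between them exists yet. The one is `Fc1ccccc1[C:8]#[N+:1][O-:5]`, in which C8 carries the fluorophenyl ring and is drawn with a triple bond to N1; N1 bears the formal positive charge and its neighbour O5 the formal negative one. The other is `COC(=O)[C:3]#[C:6]C(F)(F)F`, an alkyne whose carbon C3 holds the methyl ester group and whose carbon C6 holds the trifluoromethyl group. The product `COC(=O)[c:3]1[o:5][n:1][c:8](-c2ccccc2F)[c:6]1C(F)(F)F` contains a ring of five atoms made of C3, O5, N1, C8 and C6. Reading the two sides against each other gives the list of changes. C8-C6 forms, and O5-C3 forms. C8-N1 and C6-C3, drawn triple in the reactants, are part of the ring in the product. In the product the ester group stands on the carbon next to the ring oxygen, and the trifluoromethyl group stands on the carbon next to the one that bears the aryl ring.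

Three questions are open. How high is the climb? Where along the changes does the transition state lie? And does the path run through in one go, or does it pause at an intermediate?

Two conventions are needed for what comes next: by bond order is meant the Wiberg bond order in the IAO basis, and barriers are counted from the complex of the two partners; unless something else is named they are given in electronic energy, in the gas phase, at B3LYP-D3(BJ)/def2-SVP. On the course of the path as a whole, the path has a single stage. At the saddle point the reacting atoms form a ring of five atoms, the same five that make up the ring of the product.

The place to look on the reactant side of the path is the pair of gaps between the two molecules, C8 to C6 and O5 to C3. In the calculation, 25% into the stretch of the path in which the bonds change, the electronic energy at B3LYP-D3(BJ)/def2-SVP in the gas phase stands at 16.2 kcal/mol above the complex of the two partners; C8-C6 is 2.26 Å long (bond order 0.22), O5-C3 is 2.32 Å long (0.17). The saddle point is close by: the transition state comes at 28% of the stretch of the path in which the bonds change. In terms of the bonds, judged by how far the bond changes have come, the transition state is early. The top of the path corresponds to a barrier in electronic energy above the complex of the two partners at B3LYP-D3(BJ)/def2-SVP in the gas phase that comes to 16.4 kcal/mol. A single-point energy on the same geometries yields a barrier in electronic energy above the complex of the two partners at ωB97M-V/def2-TZVP//B3LYP-D3(BJ)/def2-SVP in the gas phase that comes to 17.2 kcal/mol.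

How do the two new bonds stand along the way? For the carbon-carbon bond, C8-C6 is half changed at 50% of the stretch of the path in which the bonds change; for the oxygen-carbon bond, O5-C3 is half changed at 61% of that stretch.

What remains is the product side of the path, where the two former gaps are again the distances to read, now beside the energy relative to the starting complex. There, 75% into the stretch of the path in which the bonds change, the electronic energy at B3LYP-D3(BJ)/def2-SVP in the gas phase stands at 17.7 kcal/mol below the complex of the two partners; C8-C6 is 1.63 Å long (bond order 0.97), O5-C3 is 1.79 Å long (0.77).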